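How far along its path does the saddle point of this step lie, and where does that place the step among the steps of its class?

The answer starts at the reactant end of the path, where no bond has started to change and the molecule is the intact bicycle `COC(=O)[C:8]1=[CH:10][C@@H:5]2[C:3](=O)[O:1][C@H:7]1[C:4](C(C)=O)=[CH:9]2`. The whole step as drawn is `COC(=O)[C:8]1=[CH:10][C@@H:5]2[C:3](=O)[O:1][C@H:7]1[C:4](C(C)=O)=[CH:9]2>>COC(=O)[c:8]1[cH:10][cH:5][cH:9][c:4](C(C)=O)[cH:7]1.O=[C:3]=[O:1]`. As drawn, from left to right, this step is a retro-Diels-Alder loss of carbon dioxide from the bicyclic adduct of a 2-pyrone and an alkyne.

Read the reactant from its labels. Two bridgehead carbons, C5 and C7, each carry one hydrogen, and three bridges of two atoms each connect them. One bridge is C10 and C8, joined by a double bond. The second is C9 and C4, also joined by a double bond. The third is the lactone bridge: C3, a carbonyl carbon bound to C5, and O1, the ring oxygen bound to C7.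

C8 bears the methyl ester group, C4 bears the acetyl group, and C10 and C9 each carry one hydrogen. C7 is bonded to C8 and to C4, so both groups stand on the neighbours of the carbon that holds O1. C5, the carbon that holds C3, has C10 and C9 as its ring neighbours, and these two bear hydrogen alone.

Two bonds break in this step: C5-C3 and C7-O1. Each joins a bridgehead to the lactone bridge, so the whole bridge leaves as one molecule, carbon dioxide, `O=[C:3]=[O:1]`. O1-C3 rises to a double bond, and C3 keeps its carbonyl oxygen. No bond forms between atoms that are apart in the reactant.

The carbons C5, C10, C8, C7, C4 and C9 already form a ring in the reactant, and that ring is the benzene ring of `COC(=O)[c:8]1[cH:10][cH:5][cH:9][c:4](C(C)=O)[cH:7]1`. In the reactant C5 and C7 each have four neighbours; in the product every atom of this ring has three. C5-C10, C5-C9, C8-C7 and C7-C4 are drawn single in the reactant, C10-C8 and C9-C4 are drawn double, and all of them are drawn as benzene ring bonds in the product. The ester and acetyl groups stay on C8 and C4, which now stand meta to each other with C7 between them.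

How far a bond has come means the share that it has made of its change in Wiberg bond order between the path's two ends; energies are electronic, at B3LYP-D3(BJ)/def2-SVP, in the gas phase, counted from the minimum at the reactant end of the path. The step has a barrier of 13.7 kcal/mol and a reaction energy of -53.8 kcal/mol. At the saddle point C5-C3 measures 1.80 Å (bond order 0.59) and C7-O1 measures 1.88 Å (bond order 0.48). The 372 steps of its class, computed alike, have a median of 39% for how far the two breaking bonds have come at the saddle point, and eight of ten lie between 36% and 41%; here it is 40% on the mean: this step lies at the upper edge of that span, within a point of its end. Of these steps the half with a reaction energy of -53.4 kcal/mol or under has its saddle points at a median of 39%, the other half at 39%: within a point of each other: in this class the two halves do not part; this step is of the more downhill half. The 167 classes computed alike, cut in three by their median reaction energies: in the most downhill third (-107.9 kcal/mol to -35.0 kcal/mol) the classes' saddle points lie at a median of 26%, in the middle third at 39%, in the third at the uphill end (-7.8 kcal/mol to +38.4 kcal/mol) at 51%; this step's class, at -53.4 kcal/mol, is of the first third; for related steps textbooks know this direction, the more downhill the earlier the saddle point, as the Hammond postulate. Over the steps of this step's class the bond in C5-C3's place is the further along at the saddle point in 0 of every 100, the one in C7-O1's place in 83; in 17 the two are level or no call can be made; for this step no call can be made. Within 3 points of the median of this step's class: there lie eight of ten or more of its steps, and so much a next step of the class has to allow for.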